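Look at the board with me and start with what sits on the reacting atoms in `CC(C)(C)[N+:5](=[CH2:4])[O-:9].CO[C:3]#[CH:6]>>CO[C:3]1=[CH:6][CH2:4][N:5](C(C)(C)C)[O:9]1`. The left-hand partner, the nitrone `[CH2:4]=[N+:5]([O-:9])C(C)(C)C`, has a methylene end at C4, double-bonded to N5. N5 carries a tert-butyl group and the formal positive charge, and it is also bonded to O9, which carries the formal negative charge and no further group. The right-hand partner, the alkyne `[CH:6]#[C:3]OC`, has a triple bond between C3 and C6. C3 bears a methoxy group through its oxygen, and C6 bears one hydrogen. So you have a chain of three atoms on one side, C4, N5 and O9, and a pair on the other, C3 and C6.

What does the product tell you? Look at `CO[C:3]1=[CH:6][CH2:4][N:5](C(C)(C)C)[O:9]1`. Its ring holds five atoms: going round, O9, N5, C4, C6 and C3, with C3 joined back to O9.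

Which end of the alkyne goes where? The methylene carbon C4 is bonded to C6, the carbon with the hydrogen, and O9 is bonded to C3, the carbon with the methoxy group. C3 therefore ends up with two oxygens on it, the methoxy oxygen and the ring oxygen O9, and a double bond to C6. N5 keeps its tert-butyl group and is neutral as drawn, with three single bonds. Count the hydrogens: C6 keeps its one hydrogen and C4 keeps its two, so no hydrogen moves. And the formal charges? The product as drawn has none.

Both new bonds belong to the same step, and at the saddle point the reacting atoms form a ring of five atoms. How high is the barrier of this step?

No structure was relaxed in a solvent: each number there rests on single points at the gas-phase geometries and is set against the gas phase; energies are electronic, at B3LYP-D3(BJ)/def2-SVP, the barrier counted from the complex of the two partners; 0.5 kcal/mol or less counts as about the same. The calculation gives this step a barrier of 14.8 kcal/mol in the gas phase. For acetonitrile, the conductor-like model raises the barrier by 1.6 kcal/mol; SMD raises it by 0.8 kcal/mol. For toluene, the conductor-like model raises the barrier by 0.9 kcal/mol; SMD raises it by 0.1 kcal/mol: the second counts as about the same as in the gas phase. In the conductor-like model the barrier comes out 0.7 kcal/mol higher in acetonitrile than in toluene. Charges are IAO charges. The labelled atoms are C4 and O9 at the ends of the nitrone's chain, N5 in its middle, and C3 and C6 of the alkyne; C4-C6 and O9-C3 form, C4-N5 drops to a single bond, and C6-C3 drops from a triple to a double bond. The labelled atoms bear 0.17 e less charge, whatever its sign, at the transition state than at the reactant end of the path. Of every 100 steps computed alike whose labelled atoms bear over 0.10 e less charge, signs aside, at the transition state, acetonitrile in the conductor-like model lowers the barrier in 31, leaves it about the same in 37 and raises it in 32: this step is one of the 32 with the higher barrier; in SMD acetonitrile raises this step's barrier.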